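What happens in `C/[N+:5]([O-:2])=[CH:1]/c1ccc(Cl)cc1.C/[CH:7]=[CH:9]/[N+](=O)[O-]>>C[N:5]1[O:2][C@H:9]([N+](=O)[O-])[C@@H:7](C)[C@H:1]1c1ccc(Cl)cc1`, and how high is its barrier?

Two bonds have to be made, C1-C7 and O2-C9, and two double bonds have to give way: C1-N5 drops to a single bond, and C7-C9 drops to a single bond. As drawn, from left to right, this step is a 1,3-dipolar cycloaddition of a nitrone to an alkene.

Take the nitrone. It carries a formal positive charge on N5 and a formal negative charge on O2. N5 also bears a methyl group, and C1 bears one hydrogen and a phenyl ring with chlorine in the para position. The methyl group and the ring stand on opposite sides of the C1-N5 double bond. Now the alkene. C7 bears a methyl group and one hydrogen, while C9 bears a nitro group and one hydrogen, and these methyl and nitro groups stand on opposite sides of the C7-C9 double bond.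

At the saddle point the reacting atoms C1, N5, O2, C9 and C7 form a ring of five atoms, and the arrangement is endo, with the nitro group as the reference group.

The product is new in its saturated five-membered ring of N5, O2, C9, C7 and C1. C9 now bears O2 beside its nitro group, C7 bears C1 beside its methyl group, and neither N5 nor O2 carries a formal charge.

Both barriers count from the separated molecules, at B3LYP-D3(BJ)/def2-SVP, with geometries and harmonic frequencies of that level, as ideal gases at 298.15 K and 1 atm each; in this class two molecules meet at the saddle point. To reach a free energy of activation the electronic barrier is corrected for zero-point energy, for thermal enthalpy and, through minus the temperature times its change, for entropy. This step's barrier: 8.9 kcal/mol in electronic energy, 24.2 kcal/mol in free energy; the correction is +15.3 kcal/mol. By itself the entropy term is +14.4 kcal/mol: two molecules that moved freely are one unit at the saddle point, and that motion is now vibration. Among 318 steps of this class the correction runs from +13.6 kcal/mol to +15.5 kcal/mol in four cases of five, with +14.6 kcal/mol as its median; the step told here lies inside that range. A margin of 1.0 kcal/mol around the electronic barrier plus 14.6 kcal/mol took in at least four in five of these steps: keep it for a further step. Here: 8.9 kcal/mol plus 14.6 kcal/mol makes 23.5 kcal/mol, against 24.2 kcal/mol computed: 0.7 kcal/mol apart, inside the margin.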